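`C[C@@:6]1(Oc2ccccc2)[CH2:5][CH:7]=[N:3]1`

A: C6 carries a methyl group and a phenoxy group, and it is bonded to the nitrogen N3 and to the methylene carbon C5. C7 bears one hydrogen, sits next to C5 and is drawn with a double bond to N3.

B: So a ring of four atoms, with C6 as its only fully substituted carbon. What does the step do to it?

A: The step runs `C[C@@:6]1(Oc2ccccc2)[CH2:5][CH:7]=[N:3]1>>C/[C:6](Oc1ccccc1)=[N:3]\[CH:7]=[CH2:5]`. On the right the ring is gone: C6 keeps its methyl and phenoxy groups, N3 stands between C6 and C7, and C5 is a methylene end on C7.

B: Then which bonds change?

A: C5-C6 breaks. C5-C7 rises to a double bond, N3-C6 rises to a double bond, and C7-N3 drops to a single bond.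

The step drawn here, read from left to right, is a four-electron ring opening of a 1-azetine.

B: Where do the structures of the path come from?

A: The saddle point and the minima on both sides were optimised at B3LYP-D3(BJ)/def2-SVP, and every other level is a single point on those geometries. Here the level is B3LYP-D3(BJ)/def2-SVP in the gas phase, energies are told in electronic energy and a barrier is measured from the reactant at its lowest located minimum, save where something else is named.

B: Two things are open, then. What does each other level do to the barrier, and how high is the barrier at each one? Start with B3LYP-D3(BJ)/6-31G(d).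

A: Going from B3LYP-D3(BJ)/def2-SVP to B3LYP-D3(BJ)/6-31G(d)//B3LYP-D3(BJ)/def2-SVP, in electronic energy in the gas phase, moves the barrier, counted from the reactant at its lowest located minimum, by 0.4 kcal/mol: the two values count as about the same.

B: And ωB97X-D/6-311+G(d,p), which changes both the method and the basis set?

A: Going from B3LYP-D3(BJ)/def2-SVP to ωB97X-D/6-311+G(d,p)//B3LYP-D3(BJ)/def2-SVP, in electronic energy in the gas phase, raises the barrier, counted from the reactant at its lowest located minimum, by 4.5 kcal/mol.

B: Those are the shifts. What are the barriers themselves?

A: With the saddle point and the minima on both sides kept as optimised at B3LYP-D3(BJ)/def2-SVP, the barrier in electronic energy above the reactant at its lowest located minimum in the gas phase comes to 25.5 kcal/mol at B3LYP-D3(BJ)/def2-SVP, 25.9 kcal/mol at B3LYP-D3(BJ)/6-31G(d) and 30.0 kcal/mol at ωB97X-D/6-311+G(d,p).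

B: Now the other end of the path. What separates the open chain from the four-membered ring?

A: The calculation finds a -15.3 kcal/mol reaction energy at B3LYP-D3(BJ)/def2-SVP in the gas phase, in electronic energy, between the reactant and the product, each at its lowest located minimum. Next comes a -13.5 kcal/mol reaction energy at B3LYP-D3(BJ)/6-31G(d)//B3LYP-D3(BJ)/def2-SVP in the gas phase, in electronic energy, between the reactant and the product, each at its lowest located minimum. Beside these stands a -9.9 kcal/mol reaction energy at ωB97X-D/6-311+G(d,p)//B3LYP-D3(BJ)/def2-SVP in the gas phase, in electronic energy, between the reactant and the product, each at its lowest located minimum.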